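`O=[N+]([O-])c1ccc([C:9](/[CH:7]=[CH:3]\[CH3:6])=[O:1])cc1>>O=[N+]([O-])c1ccc(/[C:9](=[CH:7]/[CH:3]=[CH2:6])[OH:1])cc1`

`C1CC1[C:9](/[CH:7]=[CH:3]\[CH3:6])=[O:1]>>C1CC1/[C:9](=[CH:7]/[CH:3]=[CH2:6])[OH:1]`

One class holds both reactions shown: taken from left to right as drawn, either one is a [1,5] sigmatropic shift of hydrogen from a methyl group, cis to the carbonyl group, to the oxygen of an enone or enal, giving a dienol.

The single change between the two structures is the group on C9: a 4-nitrophenyl group in the 4-nitrophenyl member, a cyclopropyl group in the cyclopropyl member. The left-hand side of each reaction is an enone. There C9 carries the carbonyl oxygen O1 and is joined to C7, C7 is double-bonded to C3, and C3 bears the methyl carbon C6, one of whose hydrogens is H6. The right-hand side of each reaction is a dienol, in which the former H6 stands on O1, the chain C9, C7, C3, C6 is a diene, and C6 is a methylene end. For both members, H6-O1 forms and H6-C6 breaks. C6-C3 rises to a double bond, and C7-C9 rises to a double bond. C3-C7 drops to a single bond, and C9-O1 drops to a single bond. On each side of each reaction the changed group is bonded directly to C9, an atom whose bonds change. The nitro group of the 4-nitrophenyl member stands further off, para to the ring carbon that is bonded to C9.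

Only the medium changes; the reaction energies stay electronic and at B3LYP-D3(BJ)/def2-SVP; structures are not part of the comparison: reactants and products are the gas-phase ones in both media; either member's reaction energy is a difference between the reactant and the product, each at its lowest located minimum: right-hand side less left-hand side; lower means further towards the negative; at 1.0 kcal/mol or less apart, two reaction energies are too close to call.

Taken in the gas phase, the reaction energy is 8.4 kcal/mol in the 4-nitrophenyl member's case and 12.2 kcal/mol in the cyclopropyl member's: a difference of 3.8 kcal/mol, and the 4-nitrophenyl member lies lower.

For the reaction energy in a conductor-like polarizable continuum model of acetonitrile the calculation returns 6.9 kcal/mol for the 4-nitrophenyl member and 12.9 kcal/mol for the cyclopropyl member, so that the 4-nitrophenyl member lies 6.0 kcal/mol lower.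

The cyclopropyl member's reaction energy less the 4-nitrophenyl member's equals the energy of an exchange on paper, in which the cyclopropyl member's reaction runs forwards and the 4-nitrophenyl member's backwards.

The 4-nitrophenyl member's reaction energy shifts by -1.5 kcal/mol between the gas phase and the conductor-like model of acetonitrile; the cyclopropyl member's shifts by +0.7 kcal/mol; the difference was +3.8 kcal/mol and becomes +6.0 kcal/mol: a change of 2.2 kcal/mol.

For this class the count runs over 148 pairs, which draw on 120 reactions: by size, reaction energies shift by 1.1 kcal/mol in the median and differences change by 0.3 kcal/mol; eight in ten differences change by no more than 0.7 kcal/mol; for the 89 pairs that can be ranked in the gas phase, the ranking in the conductor-like model of acetonitrile is the same in 85, reversed in none and too close to call in 4; this pair was itself counted for the class.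

For a pair of the class that was not counted, no correction is applied: the difference in the gas phase is taken over in the conductor-like model of acetonitrile, and eight times out of ten that misses by 0.7 kcal/mol or less; the ranking is kept in 85 of 89 ranked pairs; a difference changes by 0.3 kcal/mol in the median, a reaction energy on its own shifts by 1.1 kcal/mol: at least twice as much; the counts compare one setting with the other and give no verdict on the continuum model.

In this pair the difference changes by 2.2 kcal/mol, outside the rule's 0.7 kcal/mol; in the gas phase as in the conductor-like model of acetonitrile, the lower reaction energy belongs to the 4-nitrophenyl member.

How often such an estimate holds was counted on some computed cases of the class; for further cases it may hold less often.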